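I start with what the forecaster could see. It saw the structures, the bonds that change, the level and the medium. It saw no number from the calculation. So I look at the drawing the same way.

The reactant is `C[C:7]1=[C:5](C(C)(C)C)[CH2:2][S:6](=O)(=O)[CH2:9]1`. I count five ring atoms: C2, C5, C7, C9 and S6. S6 carries two oxygens. C5 carries a tert-butyl group, and C7 carries a methyl group. C5 and C7 share the ring double bond. C2 and C9 are the two methylene ends, and each is bonded to S6. On the other side stand the diene `[CH2:9]=[C:7](C)[C:5](=[CH2:2])C(C)(C)C` and sulfur dioxide, `O=[S:6]=O`. I now write down the changes one by one. C2-S6 breaks. C9-S6 breaks. C2-C5 rises to a double bond. C7-C9 rises to a double bond. C5-C7 drops to a single bond. That much is plain from the drawing, and I commit to it before going further.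

Now the reasoning that started from there. The forecaster pictured a single event in which sulfur dioxide would leave as both carbon-sulfur bonds stretched. It reasoned that the electrons of those two bonds would flow into C2-C5 and C7-C9. It argued that stretching two strong bonds at once would need a real push. The forecaster thought the tert-butyl and methyl groups would press against each other in the reactant. It reasoned that the flattening diene should open the angle between them at the saddle point. The forecaster argued that this relief should take something off the barrier. The tert-butyl group next to C2 should let C2-S6 stretch slightly further than C9-S6. The forecaster reasoned that the fragmented pair would lie above the ring in electronic energy. It judged that the saddle point would be central, with both bonds stretched and the diene largely planar.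

Now I turn to the calculation, and I take the energy first. Barriers are counted from the reactant at its lowest located minimum; unless something else is named they are given in electronic energy, in the gas phase, at ωB97M-V/def2-TZVP//B3LYP-D3(BJ)/def2-SVP. Going from the ring to the two products comes with a 19.3 kcal/mol reaction energy in electronic energy between the separate, relaxed molecules of the two sides at ωB97M-V/def2-TZVP//B3LYP-D3(BJ)/def2-SVP in the gas phase. For the climb to the saddle point, the calculation gives a barrier in electronic energy above the reactant at its lowest located minimum at ωB97M-V/def2-TZVP//B3LYP-D3(BJ)/def2-SVP in the gas phase that comes to 36.8 kcal/mol. The blind forecast of 34.0 kcal/mol for the barrier in electronic energy above the reactant at its lowest located minimum at ωB97M-V/def2-TZVP//B3LYP-D3(BJ)/def2-SVP in the gas phase was 2.8 kcal/mol too low. This saddle point has a single imaginary frequency of 286i cm-1, and the path runs in one stage.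

I take the lengths next, one bond at a time. The optimised structures have C2-S6 at 1.82 Å at the reactant end of the path and C2-S6 at 2.45 Å at the transition state. The forecast of 2.38 Å for C2-S6 was 0.07 Å too short, which counts as a hit. On to the other carbon-sulfur bond. Here the calculation has C9-S6 at 1.82 Å at the reactant end of the path and C9-S6 at 2.15 Å at the transition state. The forecast of 2.32 Å for C9-S6 was 0.17 Å too long. Side by side, C9-S6 at the transition state, 2.15 Å, is shorter than C2-S6, 2.45 Å.

Lengths are one measure, and bond orders are another. By bond order is meant the Wiberg bond order in the IAO basis, by charge the IAO charge, at B3LYP-D3(BJ)/def2-SVP. At the saddle point I find C2-S6 with a bond order of 0.28 at the transition state and C9-S6 with a bond order of 0.44. The carbon frame shows C2-C5 with a bond order of 1.43, C7-C9 with a bond order of 1.30 and C5-C7 with a bond order of 1.41.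

Then the charges, each atom from the reactant to the saddle point. The sulfur atom shows S6 with a charge of 1.93 e at the reactant end of the path and S6 with a charge of 1.51 e at the transition state. One methylene end shows C2 with a charge of -0.44 e at the reactant end of the path and C2 with a charge of -0.30 e at the transition state. The other shows C9 with a charge of -0.45 e at the reactant end of the path and C9 with a charge of -0.35 e at the transition state.

Now the motion across the top. Of the stretching of the two breaking bonds in the imaginary mode, C2-S6 makes up 49%, and of the stretching of the two breaking bonds in the imaginary mode, C9-S6 makes up 51%.

One question remains for me. How far have the two breaking bonds come? C2-S6 has made 63% of its change in bond order at the transition state, and C9-S6 has made 44% of its change in bond order. On average the two breaking bonds stand at 54% of their change in bond order. The calculation assigns the saddle point a synchronicity of 0.82 at the transition state. The blind forecast that the transition state would be central holds: this is a central transition state.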